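Bonds to make and break in `O=[C:7]=[CH2:5].O=[CH:6]NO>>O=[CH:7][CH2:5][C:6](=O)NO`: C7-H6 and C5-C6 have to form, and C6-H6 has to break. What changes in this step is this: a carbon-carbon bond forms, a carbon-hydrogen bond forms, a carbon-hydrogen bond breaks and a carbon-carbon double bond becomes a single bond; the class of this step holds steps that start from two molecules, taken from a public data set and computed anew, that share one pattern of such changes with it. Membership goes by the changing bonds and by which of them share an atom, not by what else the molecules bear; the largest member has 10 non-hydrogen atoms. The partner holding C5 and C7 is ketene, `[CH2:5]=[C:7]=O`: C5 is a terminal methylene carbon with two hydrogens, double-bonded to C7, and C7 is the central carbon, which also carries a doubly bonded oxygen and bears no hydrogen. The other partner, `O=[CH:6]NO`, is a formamide with a hydroxyl group on its nitrogen: C6 bears H6, a doubly bonded oxygen and that nitrogen, which also has one hydrogen of its own. Both partners are open-chain and neutral as drawn, with no formal charges. H6 leaves C6 for C7. C5 takes C6 as a new neighbour, and C5-C7 drops to a single bond. At the saddle point the reacting atoms C5, C7, H6 and C6 form a ring of four atoms. In the product, `O=[CH:7][CH2:5][C:6](=O)NO`, C7 is an aldehyde carbon bearing the former H6, C5 is a methylene linking C7 and C6, and C6 is the carbonyl carbon of a hydroxamic acid group. Geometries from B3LYP-D3(BJ)/def2-SVP; on them electronic energies in the gas phase, barriers from the separated molecules. This step's barrier is 56.0 kcal/mol at B3LYP/def2-SVP and 51.8 kcal/mol at B3LYP-D3(BJ)/def2-SVP: it moves by -4.2 kcal/mol. Its class, 86 steps computed alike, has a median of -5.7 kcal/mol for that change, with eight of ten from -7.4 kcal/mol to -4.2 kcal/mol: this step lies at the upper edge of that span. What carries over to a next step computed alike is the barrier at B3LYP/def2-SVP plus the class's median, with an allowance of 1.7 kcal/mol, as an estimate of the barrier at B3LYP-D3(BJ)/def2-SVP: it held in eight of ten or more of these steps. 4.2 kcal/mol is this step's miss with nothing added, 1.5 kcal/mol its miss with the median added (56.0 kcal/mol gives 50.3 kcal/mol, against 51.8 kcal/mol at B3LYP-D3(BJ)/def2-SVP); the second is within the allowance. This step belongs to the 86 steps counted.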